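`CCC/[C:8](C)=[S+:5]/[O-:4].FC(F)(F)[C:3]#[CH:2]`

C8 has to bond to one carbon of the triple bond and O4 to the other, while C8-S5 drops to a single bond and C2-C3 drops to a double bond. Those are the demands of the reaction, and the drawings tell us what stands at each atom. In `CCC/[C:8](C)=[S+:5]/[O-:4]`, C8 carries a methyl and a propyl group and is doubly bonded to S5, which has a formal positive charge and is bonded to O4, formally negative. In `FC(F)(F)[C:3]#[CH:2]`, C3 carries the trifluoromethyl group and C2 carries a hydrogen. The two ends of that triple bond are different, and the list of demands leaves open which end goes to which atom. That is the fork.

On the substituted carbon at oxygen path, C8-C2 and O4-C3 form, and the product is `CCC[C@@:8]1(C)[CH:2]=[C:3](C(F)(F)F)[O:4][S:5]1`. On the substituted carbon at carbon path, C8-C3 and O4-C2 form, and the product is `CCC[C@@:8]1(C)[S:5][O:4][CH:2]=[C:3]1C(F)(F)F`. Each product is a ring of five atoms holding C8, S5, O4, C2 and C3. The difference lies in the neighbours: the carbon bearing the trifluoromethyl group is bonded to O4 in one ring and to C8 in the other.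

What has to be known before anything can be said? What do the two transition states look like, how high is each barrier from the same separated molecules, and what gap stands between them? At each transition state the reacting atoms form a ring of five atoms, and that much the two share.

Take the path that joins C3 to O4. What is the distance across each new bond? The optimised structure has lengths of 2.26 Å for C8-C2 and 2.11 Å for O4-C3 at the transition state of the substituted carbon at oxygen path. A distance leaves open how much of a bond exists, and for that the measure is bond order: the bond orders are of Wiberg's kind, in the IAO basis, at B3LYP-D3(BJ)/def2-SVP. Bond by bond, C8-C2 has covered 32% of the way to its product bond order at the transition state of the substituted carbon at oxygen path, and O4-C3 has covered 27% of the way to its product bond order.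

Now the same two questions for the path that joins C3 to C8. Its saddle point shows lengths of 2.40 Å for C8-C3 and 1.98 Å for O4-C2 at the transition state of the substituted carbon at carbon path. On the bond orders, C8-C3 has covered 27% of the way to its product bond order, and O4-C2 has covered 33% of the way to its product bond order. Where do these structures stand on the way from reactants to products? In the calculation, the transition state is early in both paths.

Structures give distances; the heights have still to be asked for. How high does each barrier stand? Unless something else is named, an energy here is an electronic energy at ωB97M-V/def2-TZVP on geometries from B3LYP-D3(BJ)/def2-SVP in the gas phase, and a barrier is counted from the separated molecules. Set side by side, from the substituted carbon at oxygen path to the substituted carbon at carbon path the barrier in electronic energy above the separated molecules at ωB97M-V/def2-TZVP//B3LYP-D3(BJ)/def2-SVP in the gas phase goes down by 2.6 kcal/mol, from 22.1 kcal/mol to 19.5 kcal/mol. With those figures in place, the substituted carbon at carbon path is favoured over the substituted carbon at oxygen path, of the paths computed.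

A barrier is one thing and the end point another. How do the two rings stand against their starting molecules? Computed for these two products, the reaction energy in electronic energy between the separate, relaxed molecules of the two sides at ωB97M-V/def2-TZVP//B3LYP-D3(BJ)/def2-SVP in the gas phase on the substituted carbon at carbon path, -56.1 kcal/mol, is lower than that on the substituted carbon at oxygen path, -52.7 kcal/mol.

One check remains. What do the barriers come to with the method that produced the geometries? In the calculation, the barrier in electronic energy above the separated molecules at B3LYP-D3(BJ)/def2-SVP in the gas phase on the substituted carbon at carbon path, 9.0 kcal/mol, is lower than that on the substituted carbon at oxygen path, 12.6 kcal/mol.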